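From `COC[C:8]#[N+:4][N-:9][C:1](OC)=[O:6]>>COC[c:8]1[n:4][n:9][c:1](OC)[o:6]1`, the bond that has to be made is C8-O6, the one new link, between two atoms that are unbonded on the left side. As drawn, from left to right, this step is a ring closure of an N-acyl nitrile imine to a 1,3,4-oxadiazole. The ring closes through the carbonyl oxygen of the alkoxycarbonyl group on nitrogen, not through that group's alkoxy oxygen. Nothing is drawn as breaking outright: the other changes are changes of bond type between atoms that stay joined. The left side is an open chain. C8 carries a methoxymethyl group and is triply bonded to N4, which bears a formal plus charge. N4 is joined to N9, which bears a formal minus charge, and N9 is joined to C1. C1 carries a methoxy group and is double-bonded to O6, which makes up the alkoxycarbonyl group on N9. The right side is a five-membered ring of two carbons, two neighbouring nitrogens and one oxygen, drawn with no formal charges. Written with localised double bonds, C8-N4 drops from a triple to a double bond, N9-C1 rises to a double bond and C1-O6 drops to a single bond. N4 and N9 are the two ring nitrogens, and C8 and C1 the two ring carbons, with O6 between them. The comparison is of electronic energies in the gas phase; both levels are run on one set of geometries, from B3LYP-D3(BJ)/def2-SVP; a reaction energy is the difference between the reactant and the product, each at its lowest located minimum. For this step the calculation gives a reaction energy of -20.6 kcal/mol at B3LYP-D3(BJ)/def2-SVP and of -30.3 kcal/mol at ωB97M-V/def2-TZVP; that is a shift of -9.7 kcal/mol. In this class, with 134 steps counted, the median shift is -8.9 kcal/mol and eight of ten fall between -9.7 kcal/mol and -8.1 kcal/mol; among those counted, this step lies at the lower end of that span. For a further step in this class, take 8.9 kcal/mol off its reaction energy at B3LYP-D3(BJ)/def2-SVP to estimate the one at ωB97M-V/def2-TZVP, allowing 0.8 kcal/mol, that span's farthest reach from its median; such a margin covers the move from one level to the other and says nothing of the error left at the second. Worked on this step, -20.6 kcal/mol less 8.9 kcal/mol makes -29.5 kcal/mol, against -30.3 kcal/mol at ωB97M-V/def2-TZVP; the difference, 0.8 kcal/mol, is inside the margin.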